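Start with the drawing: `C[SiH:7](C)[CH2:5]/[CH:8]=[CH:2]/c1cc(F)cc(F)c1>>C[SiH:7](C)[C@H:2](c1cc(F)cc(F)c1)[CH:8]=[CH2:5]`. On the left, Si7 carries two methyl groups and one hydrogen, and it sits on C5, a methylene carbon. C5 is joined to C8, and C8 is double-bonded to C2. C2 carries one hydrogen and a phenyl ring with two fluorine atoms on it. So the carbon next to the ring is the atom that receives silicon, and C5 carries only silicon and hydrogens besides C8.

As drawn, from left to right, this step is a 1,3-silyl shift of an allylsilane.

What has to change? Si7-C2 forms and Si7-C5 breaks. C5-C8 rises to a double bond, and C8-C2 drops to a single bond. On the right, C2 holds silicon, the ring and one hydrogen, and C5 is a methylene end. Silicon has travelled from one end of the three-carbon unit to the other. The drawing leaves several things open. Does silicon let go of one end before it takes hold of the other? Is there a resting point on the way? What does the passage cost?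

Take the distances. You start from Si7-C5 at 1.91 Å at the reactant end of the path, and you finish with Si7-C2 at 1.93 Å at the product end of the path. The optimised transition state has 2.41 Å for Si7-C2 and 2.47 Å for Si7-C5 at the transition state, along with a single imaginary frequency of 280i cm-1. How is that motion shared between the two silicon bonds? Of the stretching of the two forming and breaking bonds in the imaginary mode, Si7-C2 makes up 50%.

The next question needs a definition: by bond order is meant the Wiberg bond order in the IAO basis, by charge the IAO charge, at B3LYP-D3(BJ)/def2-SVP. How far has each bond come? The calculation finds a bond order of 0.22 for Si7-C2 at the transition state and a bond order of 0.18 for Si7-C5. Si7-C2 has covered 25% of the way to its product bond order, and Si7-C5 has covered 82% of the way to its product bond order. Which silicon bond moves first, then? Along the path Si7-C5 changes before Si7-C2. And the carbon frame? Here the same structure has a bond order of 1.35 for C5-C8 at the transition state and a bond order of 1.22 for C8-C2.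

Which carbon takes on negative charge as silicon crosses? At the end silicon leaves, you read a charge of -0.51 e on C5 at the reactant end of the path, then a charge of -0.42 e on C5 at the transition state. At the receiving end, you read a charge of -0.16 e on C2 at the reactant end of the path, then a charge of -0.27 e on C2 at the transition state.

Where does this structure lie between the two ends? On average the two forming and breaking bonds stand at 53% of their change in bond order, and the transition state is central. Is there a resting point? The path runs in one stage.

Now the cost. What follows is electronic energy at ωB97M-V/def2-TZVP on geometries from B3LYP-D3(BJ)/def2-SVP in the gas phase wherever nothing else is named, with each barrier counted from the reactant at its lowest located minimum. The climb comes out as a barrier of 47.1 kcal/mol in electronic energy above the reactant at its lowest located minimum at ωB97M-V/def2-TZVP//B3LYP-D3(BJ)/def2-SVP in the gas phase. And where does the step end? The calculation closes it with a 3.5 kcal/mol reaction energy in electronic energy between the separate, relaxed molecules of the two sides at ωB97M-V/def2-TZVP//B3LYP-D3(BJ)/def2-SVP in the gas phase.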